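`C[Si:6](C)(C)[C:8](C1CC1)=[O:4]`

I start with what sits on the reacting atoms. C8 carries the cyclopropyl ring. C8 also carries O4, by a double bond, and Si6, by a single bond. Si6 holds three methyl groups. So C8 is the carbonyl carbon, and the silicon sits directly on it. Here is the step: `C[Si:6](C)(C)[C:8](C1CC1)=[O:4]>>C[Si:6](C)(C)[O:4][C:8]C1CC1`. As drawn, from left to right, this step is a 1,2-shift of silicon from carbon to oxygen in an acylsilane.

Now the bonds, read off the drawing. Si6-O4 forms. Si6-C8 breaks. C8-O4 drops to a single bond. On the right, C8 has two neighbours: O4 and the cyclopropyl ring. Si6 now sits on O4. I commit to that much from the drawing alone.

What should happen on the way? The forecaster reasoned that the pull of silicon toward oxygen would be the engine of the step. It expected Si6-O4 to develop first, and it expected Si6-C8 to give way once the new bond was under way. The forecaster judged that the product would lie uphill of the reactant. An uphill step should place the transition state late, with a structure close to the product. It expected a single bridged transition state and one continuous motion, with no intermediate on the way. The forecaster argued that the forming silicon-oxygen bond would keep the barrier down, and it argued that the carbene character would push the barrier up. It guessed a figure for the barrier from those two influences.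

Now I walk the path. I need a convention before any number: unless something else is named, an energy here is an electronic energy at B3LYP-D3(BJ)/def2-SVP in the gas phase, and a barrier is counted from the minimum at the reactant end of the path. The charges are IAO charges and the bond orders are of Wiberg's kind, in the IAO basis.

I fix my eye on Si6-O4 and Si6-C8 near the opening of the stretch. At 3% of the stretch of the path in which the bonds change the electronic energy at B3LYP-D3(BJ)/def2-SVP in the gas phase is 25.8 kcal/mol above the minimum at the reactant end of the path, with Si6-O4 at 2.21 Å (bond order 0.12), Si6-C8 at 1.93 Å (0.78).

Where does the transition state lie? The transition state lies at 33% of the stretch of the path in which the bonds change.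

Next, its character in bond order. The blind forecast that the transition state would be late does not hold: the two forming and breaking bonds have made 49% of their change in bond order at the transition state, on average: by that measure (under 40% early, over 60% late) it is central; where it lies on the way, in per cent of the stretch, is another measure.

How high is that saddle point? The calculation gives a barrier of 26.7 kcal/mol in electronic energy above the minimum at the reactant end of the path at ωB97M-V/def2-TZVP//B3LYP-D3(BJ)/def2-SVP in the gas phase. Beside it stands a barrier of 33.4 kcal/mol in electronic energy above the minimum at the reactant end of the path at B3LYP-D3(BJ)/def2-SVP in the gas phase. The blind forecast of 28.0 kcal/mol for the barrier in electronic energy above the minimum at the reactant end of the path at B3LYP-D3(BJ)/def2-SVP in the gas phase came out 5.4 kcal/mol too low.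

Do the two bonds change together or one after the other? Si6-O4 reaches half of its change at 29% of the stretch of the path in which the bonds change. Si6-C8 reaches half of its change at 39% of that stretch. The blind forecast that Si6-O4 would change before Si6-C8 along the path has the numbers leaning in its favour: they put Si6-O4 ahead, though not by enough on every measure for a firm call.

I turn to the shape of the path. The forecast that the path would run in one stage holds: the path runs in one stage.

I return to Si6-O4 and Si6-C8 for the closing point of the stretch. At 100% of the stretch of the path in which the bonds change the electronic energy at B3LYP-D3(BJ)/def2-SVP in the gas phase is 27.2 kcal/mol above the minimum at the reactant end of the path, with Si6-O4 at 1.76 Å (bond order 0.63), Si6-C8 at 2.47 Å (0.08). For the whole step I get a reaction energy of 25.6 kcal/mol in electronic energy between the minima at the two ends of the path at B3LYP-D3(BJ)/def2-SVP in the gas phase.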